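Start with what sits on the reacting atoms in `CO[B:8](OC)[CH2:1]/[CH:3]=[CH:6]/Cl`: boron B8 carries two methoxy groups and the methylene carbon C1, C1 is joined to C3, and C3 is double-bonded to C6, which bears a chlorine and a hydrogen. The partner is formaldehyde, `[CH2:2]=[O:5]`: C2 carries two hydrogens and is double-bonded to O5, and nothing else is attached. The whole step as drawn: `CO[B:8](OC)[CH2:1]/[CH:3]=[CH:6]/Cl.[CH2:2]=[O:5]>>CO[B:8](OC)[O:5][CH2:2][C@H:6](Cl)[CH:3]=[CH2:1]`. As drawn, from left to right, this step is an allylboration of an aldehyde. Three drawn bonds change at the reacting centres. The chlorine-bearing carbon C6 attacks the carbonyl carbon, and C6-C2 forms. O5 binds boron, so B8-O5 forms, and C1-B8 breaks. The rest of the change is in the multiple bonds: C3-C1 rises to a double bond, C6-C3 drops to a single bond, and O5-C2 drops to a single bond. At the saddle point the reacting atoms form a ring of six atoms, a boat. In the product, `CO[B:8](OC)[O:5][CH2:2][C@H:6](Cl)[CH:3]=[CH2:1]`, B8 bears three oxygens, C1 is the methylene end of a new vinyl group, and C6 is a new stereocentre bearing chlorine, hydrogen, C2 and C3. Electronic energies in the gas phase, barriers from the separated molecules; both levels on geometries from B3LYP-D3(BJ)/def2-SVP. From B3LYP/def2-SVP to B3LYP-D3(BJ)/def2-SVP this step's barrier goes from 11.6 kcal/mol to 4.7 kcal/mol: by -6.9 kcal/mol. The class's own record, 56 steps computed alike: a median move of -9.2 kcal/mol, eight of ten from -10.1 kcal/mol to -7.9 kcal/mol: this step lies over the upper end of that span. Take the barrier at B3LYP/def2-SVP of a next step computed alike and add the median of its class; the barrier at B3LYP-D3(BJ)/def2-SVP should lie within 1.3 kcal/mol of that: the sum lay that near in eight of ten or more of the steps counted. Taken as it is, this step's barrier at B3LYP/def2-SVP misses the one at B3LYP-D3(BJ)/def2-SVP by 6.9 kcal/mol; the sum with the median, 2.4 kcal/mol, is 2.3 kcal/mol off, outside the allowance. This step is one of the 56 steps counted.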